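`C1CC1[N+:8](=[CH2:1])[O-:5].CC(=O)[C:9]#[CH:7]`

The bonds to be made are C1-C9 and O5-C7, in this reaction: `C1CC1[N+:8](=[CH2:1])[O-:5].CC(=O)[C:9]#[CH:7]>>CC(=O)[C:9]1=[CH:7][O:5][N:8](C2CC2)[CH2:1]1`. The step drawn here, read from left to right, is a 1,3-dipolar cycloaddition of a nitrone to an alkyne. The nitrone `[CH2:1]=[N+:8]([O-:5])C1CC1` supplies three of the reacting atoms, in the chain C1, N8, O5. C1 is a methylene end with two hydrogens and no other substituent, joined to N8 by a double bond. N8 carries the formal positive charge and O5 the formal negative charge. N8 also bears a cyclopropyl group, a three-membered carbocycle attached through one of its ring carbons, so this group stands directly on the central atom of the chain. O5 bears nothing beyond N8. The alkyne `[CH:7]#[C:9]C(C)=O` supplies the other two reacting atoms, C9 and C7, joined by a triple bond. C7 is the terminal carbon and carries one hydrogen. C9 carries an acetyl group, attached through its carbonyl carbon, so a ketone stands next to the reacting triple bond.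

The drawing fixes which end meets which. The methylene carbon C1 is joined to C9, the alkyne carbon with the acetyl group, and O5 is joined to C7, the alkyne carbon with the hydrogen. C1-C9 is a new bond, and O5-C7 is a new bond that closes the product ring. C1-N8 drops to a single bond. The triple bond C9-C7 becomes a double bond. N8-O5 is drawn as a single bond on both sides of the arrow. No bond between the labelled atoms is broken outright, and both formal charges are gone from the product.

The product `CC(=O)[C:9]1=[CH:7][O:5][N:8](C2CC2)[CH2:1]1` is a neutral five-membered ring, running through O5, N8, C1, C9 and C7, with one nitrogen and one oxygen bonded to each other. The cyclopropyl group stays on N8, now an amine nitrogen with three single bonds. C1 is a ring methylene between N8 and C9. The ring double bond C9-C7 carries the acetyl group at C9, and at C7 it carries the hydrogen and the ring oxygen O5. At the saddle point the reacting atoms form a ring of five atoms. At B3LYP-D3(BJ)/def2-SVP in the gas phase: electronic energies, counted from the complex of the two partners; a bond's progress is the share made of its change in Wiberg bond order between the path's two ends. 10.2 kcal/mol is the barrier, -49.0 kcal/mol the reaction energy. The saddle point in numbers: C1-C9 2.34 Å (bond order 0.26) and O5-C7 1.91 Å (bond order 0.43). On the mean the two forming bonds have come 31% of their way at the saddle point; the 223 steps of its class computed alike show a median of 31%, eight of ten between 28% and 33%: this step lies inside that span. Halved at the median of their reaction energies, -43.3 kcal/mol, these steps show a median of 29% at the saddle points of the more downhill half and of 32% in the other half: in this class the bonds have come less far at the saddle points of the more downhill steps; this step is of the more downhill half. Three classes, computed alike and ordered by their median reaction energies, each with that median and, behind it, the median of how far the bonds have come at its saddle points: this step's own class, 223 steps: -43.3 kcal/mol, 31%; 94 steps of the kind a six-electron ring closure of a dienylketene to a cyclohexa-2,4-dienone: -28.2 kcal/mol, 28%; 42 steps of the kind a Chugaev elimination: +2.6 kcal/mol, 45%.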